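What the forecaster had in this case were the structures, the bonds that change, the level, the medium and the question asked. No number of the calculation was in its view.

The step as drawn is `[CH2:3]=[NH+:2][CH2-:7].C[C:9]#[C:6]c1ccccn1>>C[C:9]1=[C:6](c2ccccn2)[CH2:7][NH:2][CH2:3]1`. As drawn, from left to right, this step is a 1,3-dipolar cycloaddition of an azomethine ylide to an alkyne. Partner A is `[CH2:3]=[NH+:2][CH2-:7]`, which bears N2, C3 and C7, and partner B is `C[C:9]#[C:6]c1ccccn1`, which bears C6 and C9. The drawing places a methyl group on C9 and a pyridyl ring on C6, and it shows C3 and C7 as the two carbon ends of partner A, joined through N2. The bonds C3-C9 and C7-C6 form in the same step, so a ring of five atoms closes in the product. C9-C6 is drawn triple in partner B and double in the product, and C3-N2 is drawn double in partner A and single in the product.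

The forecaster pictured partner A as a high-lying nucleophilic dipole donating into partner B. The forecaster judged partner B an unactivated acceptor with a weakly donating methyl group and a mildly withdrawing pyridyl ring. It reasoned that this would keep the barrier above that of an electron-poor alkyne. The forecaster mistakenly assumed that partner A would lose no delocalisation energy on distortion (bending the ylide does weaken its allyl-type π delocalisation), and it expected some cost from bending the linear alkyne. The forecaster inferred a single value for the barrier from these points.

The two forming bonds were a separate question. The forecaster reasoned that the symmetry of partner A would leave any difference between them to partner B. The forecaster argued that nucleophilic attack should prefer the carbon remote from the pyridyl ring, since density developing at C6 would be stabilised by that ring. It expected both forming bonds to be long at the transition state, with C3-C9 the shorter of the two. The forecaster reasoned that ring formation from so reactive a dipole would be exothermic, and it expected an early transition state.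

The calculation locates a saddle point with a single imaginary frequency of 260i cm-1, and along the path the bonds change in one stage. The level is ωB97M-V/def2-TZVP//B3LYP-D3(BJ)/def2-SVP in the gas phase, the energies are given in electronic energy and a barrier is counted from the separated molecules, unless something else is named. For the whole step the calculation has a reaction energy of -87.6 kcal/mol between the separate, relaxed molecules of the two sides, in electronic energy at ωB97M-V/def2-TZVP//B3LYP-D3(BJ)/def2-SVP in the gas phase. The climb to the saddle point comes to a barrier of 11.5 kcal/mol above the complex of the two partners, in electronic energy at ωB97M-V/def2-TZVP//B3LYP-D3(BJ)/def2-SVP in the gas phase. Keeping the structures of the saddle point and of the minima on both sides as B3LYP-D3(BJ)/def2-SVP gave them, the barrier in electronic energy above the separated molecules in the gas phase is 4.5 kcal/mol at B3LYP/6-31G(d), 2.6 kcal/mol at ωB97X-D/def2-TZVP and 1.1 kcal/mol at ωB97M-V/def2-TZVP. The blind forecast of 11.0 kcal/mol for the barrier in electronic energy above the separated molecules at ωB97M-V/def2-TZVP//B3LYP-D3(BJ)/def2-SVP in the gas phase was 9.9 kcal/mol too high.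

The frontier orbitals of the two partners come next: the gap from the HOMO of partner A to the LUMO of partner B at B3LYP-D3(BJ)/def2-SVP, 3.1 eV, is smaller than the gap from the HOMO of partner B to the LUMO of partner A at B3LYP-D3(BJ)/def2-SVP, 6.6 eV.

Now the geometry of the saddle point, beginning at the methyl-bearing carbon. The optimised structure has C3-C9 measuring 2.41 Å at the transition state. The forecast of 2.22 Å for C3-C9 was 0.19 Å too short. At the carbon that bears the pyridyl ring, the structure has C7-C6 measuring 2.61 Å. The forecast of 2.40 Å for C7-C6 was 0.21 Å too short. The new ring of the product shows C3-C9 measuring 1.52 Å at the product end of the path and C7-C6 measuring 1.52 Å.

How far have the bonds changed at this point? Here by bond order is meant the Wiberg bond order in the IAO basis, by charge the IAO charge, at B3LYP-D3(BJ)/def2-SVP. The new connections stand at a C3-C9 bond order of 0.23 at the transition state and a C7-C6 bond order of 0.15. The connections already present in the partners show a C3-N2 bond order of 1.33, an N2-C7 bond order of 1.41 and a C9-C6 bond order of 2.52. Charge has moved between the molecules as well: partner A has given up 0.18 e of charge at the transition state, and partner B has taken up 0.18 e of charge at the transition state. Set against the whole path, C3-C9 stands at 23% of its change in bond order at the transition state, and C7-C6 stands at 15% of its change in bond order. The two forming bonds have made 19% of their change in bond order on average, with a synchronicity of 0.80 at the transition state. The blind forecast that the transition state would be early holds: this is an early transition state.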